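`C[C:2]1=[C:11](c2ccccc2)[C@H:1]2[O:7][C:8](=O)[C@:10]1(Cl)[CH:5]=[CH:4]2>>O=[C:8]=[O:7].C[c:2]1[c:10](Cl)[cH:5][cH:4][cH:1][c:11]1-c1ccccc1`

`CS[C:11]1=[C:2](C)[C@:10]2(Cl)[C:8](=O)[O:7][C@H:1]1[CH:4]=[CH:5]2>>O=[C:8]=[O:7].CS[c:11]1[cH:1][cH:4][cH:5][c:10](Cl)[c:2]1C`

The pair shown is made of two reactions of a single class: each time, from left to right as drawn, a retro-Diels-Alder loss of carbon dioxide from the bicyclic adduct of a 2-pyrone and an alkyne.

The phenyl member and the methylthio member start from the same bicyclic frame on the left-hand side: one molecule, with bridgehead C1 carrying a hydrogen and bridgehead C10 carrying the chlorine. Three bridges of two atoms link these bridgeheads: C4 and C5 with their double bond, C2 and C11 with theirs, and O7 and C8, the ester link, where C8 also carries the carbonyl oxygen. C2 carries a methyl group in both. On the right-hand side of each reaction stand two molecules: carbon dioxide and a substituted benzene. Two bonds are gone: C10-C8 and C1-O7 break. O7 and C8 now make up carbon dioxide, and O7-C8 rises to a double bond. No new bond joins atoms that were apart on the left. The six carbons C1, C4, C5, C10, C2 and C11 now make up the benzene ring, whose bonds replace the separate double bonds C5-C4 and C2-C11 and the single bonds C10-C5, C10-C2, C4-C1 and C1-C11. The one group that changes sits on C11: phenyl in the phenyl member, methylthio in the methylthio member. On the left, C11 stands next to C1, whose bond to O7 breaks, and one atom away from C10, with C2 between them. On the right, the group stands on the same ring carbon, between C1 and C2.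

The four reaction energies are electronic energies, computed for the gas phase; two reaction energies within 1.0 kcal/mol of each other are too close to call; otherwise the more negative one is named as the lower; at neither level is a structure relaxed again: reactants and products stand as optimised at B3LYP-D3(BJ)/def2-SVP; either member's reaction energy is a difference between the separate, relaxed molecules of the two sides: right-hand side less left-hand side.

At B3LYP-D3(BJ)/def2-SVP the phenyl member shows a reaction energy of -47.4 kcal/mol, the methylthio member one of -48.5 kcal/mol; the methylthio member's reaction energy is the lower of the two, by 1.1 kcal/mol.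

The reaction energies at B3LYP-D3(BJ)/def2-TZVP are -53.3 kcal/mol (the phenyl member) and -54.0 kcal/mol (the methylthio member); neither is named as the lower, since 0.7 kcal/mol is too close to call.

The difference, the methylthio member's reaction energy less the phenyl member's, is what a formal exchange would cost or give: the methylthio member's reaction forwards together with the phenyl member's backwards.

As the level changes, the phenyl member's reaction energy shifts by -5.9 kcal/mol, the methylthio member's by -5.5 kcal/mol: the difference goes from -1.1 kcal/mol to -0.7 kcal/mol, a change of 0.4 kcal/mol.

In this class, where 329 pairs of 247 reactions are counted, a reaction energy shifts by 5.4 kcal/mol in the median, a difference by 0.3 kcal/mol (sizes only); eight in ten differences change by 0.5 kcal/mol at most; for the 250 pairs that can be ranked at B3LYP-D3(BJ)/def2-SVP, the ranking at B3LYP-D3(BJ)/def2-TZVP is the same in 231, reversed in none and too close to call in 19; the pairs counted for the class include this pair.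

On a further pair from this class, the difference at B3LYP-D3(BJ)/def2-TZVP can be put equal to the one at B3LYP-D3(BJ)/def2-SVP, a rule that is off by 0.5 kcal/mol or less eight times out of ten; the ranking is kept in 231 of 250 ranked pairs; one reaction energy alone shifts by 5.4 kcal/mol in the median, at least double the 0.3 kcal/mol of a difference; whether either level is right in itself, these counts do not say.

Held against that rule, this pair's difference changes by 0.4 kcal/mol, within the rule's 0.5 kcal/mol; at B3LYP-D3(BJ)/def2-SVP the lower reaction energy belongs to the methylthio member; at B3LYP-D3(BJ)/def2-TZVP the call is too close.

How often such an estimate holds was counted on some computed cases of the class; for further cases it may hold less often.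

B3LYP-D3(BJ)/def2-TZVP puts the reaction energies too low: on the same geometries ωB97M-V/def2-TZVP gives -44.2 kcal/mol for the phenyl member and -44.4 kcal/mol for the methylthio member.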